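Start at the reactant end of the path, where no bond has started to change and the four-membered ring is still shut. The whole step, with its reacting atoms numbered, is `CO[C:9]1=[CH:4][C@@H:6](C2CC2)[C:2]1=O>>CO[C:9](/[CH:4]=[CH:6]/C1CC1)=[C:2]=O`. The step drawn here, read from left to right, is an electrocyclic ring opening of a cyclobutenone to a vinylketene.

Take the left side first and walk round the ring, the way you check a structure someone hands you. Four carbons make it up: C2, C9, C4 and C6. C2 is the carbonyl carbon, holding its oxygen as a ring ketone and bonded to C9 on one side and C6 on the other. C9 carries a methoxy group and is joined to C4 by the ring double bond, so the methoxy oxygen stands directly on an alkene carbon. C4 is the plain alkene carbon, with one hydrogen and no further group. C6 is the one saturated carbon of the ring; it carries one hydrogen and a cyclopropyl group, and it is a stereocentre as drawn. The carbonyl carbon therefore has the methoxy-bearing carbon as one neighbour and the cyclopropyl-bearing carbon as the other.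

Now the right side, an open chain: `CO[C:9](/[CH:4]=[CH:6]/C1CC1)=[C:2]=O`. Reading along it from the oxygen, C2 is the middle carbon of a cumulated unit, double bonded to its oxygen and to C9. C9 keeps the methoxy group and has a single bond to C4. C4 and C6 are joined by a double bond, drawn trans, with C9 on one end and the cyclopropyl group on the other. C6 is now an alkene carbon and the stereocentre is gone. Each of C4 and C6 keeps its one hydrogen.

The bookkeeping is short, and nothing is added or lost, as both sides have the same atoms. C2-C6 breaks, and that opens the ring. C2-C9 rises to a double bond. C4-C6 rises to a double bond. C9-C4 drops to a single bond. So one bond breaks, none forms between atoms that were apart, and three bonds between neighbours change their order. The methoxy group and the three-membered ring of the cyclopropyl group appear unchanged on both sides.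

How far a bond has come means the share that it has made of its change in Wiberg bond order between the path's two ends; energies are electronic, at B3LYP-D3(BJ)/def2-SVP, in the gas phase, counted from the minimum at the reactant end of the path. 27.7 kcal/mol is the barrier, +10.4 kcal/mol the reaction energy. The saddle point in numbers: C2-C6 2.19 Å (bond order 0.39). The breaking bond has come 61% of its way at the saddle point; the 632 steps of its class computed alike show a median of 59%, eight of ten between 56% and 63%: this step lies inside that span. Cut in two at their median reaction energy, -1.5 kcal/mol, these steps part so: the half with the lower reaction energies has its saddle points at a median of 58%, the other half at 60%: in this class the bonds have come less far at the saddle points of the steps with the lower reaction energies; this step is of the half with the higher reaction energies. Its class beside two others computed alike, in the order of their median reaction energies; each gives that median and the median of how far the bonds have come at the saddle points: an intramolecular Diels-Alder reaction, 166 steps: -36.3 kcal/mol, 35%; a 1,3-dipolar cycloaddition of a diazo compound to an alkene, 657 steps: -23.3 kcal/mol, 34%; this step's class, 632 steps: -1.5 kcal/mol, 59%. On a next step of this step's class allow for 4 points to either side of the class's median: eight of ten or more of its steps lie within that; less far the lower that next step's reaction energy. At the more reliable ωB97M-V/def2-TZVP the median reaction energy for the 1,3-dipolar cycloaddition of a diazo compound to an alkene would be about -31 kcal/mol in place of -23.3 kcal/mol.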